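`CO[C:7]1=[CH:8][C@H:3]2[C:10](=O)[O:2][C@@H:4]1[C:11](Br)=[C:5]2C>>CO[c:7]1[cH:8][cH:3][c:5](C)[c:11](Br)[cH:4]1.O=[C:10]=[O:2]`

`C[C:7]1=[CH:8][C@@H:3]2[C:10](=O)[O:2][C@H:4]1[C:11](Br)=[C:5]2C>>C[c:7]1[cH:8][cH:3][c:5](C)[c:11](Br)[cH:4]1.O=[C:10]=[O:2]`

Each of the two reactions drawn here, read from left to right, is a retro-Diels-Alder loss of carbon dioxide from the bicyclic adduct of a 2-pyrone and an alkyne.

The methoxy member and the methyl member share one bicyclic skeleton, in which C3 and C4 are the bridgehead carbons, each bearing a hydrogen. Three bridges of two atoms join these carbons. The lactone bridge runs from C3 through C10, which carries the carbonyl oxygen, and O2 to C4. A second bridge runs from C3 through C5, which bears a methyl group, and C11, which bears bromine, to C4; C5 and C11 are joined by a double bond. The third runs from C3 through C8, which bears a hydrogen, and C7 to C4, and C8 and C7 are also joined by a double bond. In both reactions C3-C10 breaks and C4-O2 breaks, and no bond forms between atoms that were apart. The one group that is changed stands on C7: a methoxy group, attached through its oxygen, in the methoxy member and a methyl group in the methyl member. C7 is an end of neither breaking bond; it is bonded directly to C4, a reacting atom. C10 and O2 depart with the carbonyl oxygen as carbon dioxide, and the carbons C3, C8, C7, C4, C11 and C5 make up the benzene ring of the other product.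

The zero of both barriers is the reactant at its lowest located minimum; each structure is the one optimised in the gas phase, with the solvent model added by a single-point calculation; the barriers are given in electronic energy, all of them at B3LYP-D3(BJ)/def2-SVP; which barrier is the lower is said only for gaps over 1.0 kcal/mol.

The barriers in the gas phase are 17.8 kcal/mol for the methoxy member and 16.3 kcal/mol for the methyl member: the methyl member has the lower barrier, by 1.5 kcal/mol.

In a conductor-like polarizable continuum model of toluene the barrier is 17.0 kcal/mol for the methoxy member and 15.6 kcal/mol for the methyl member; the methyl member's is the lower by 1.4 kcal/mol.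

The barriers move by -0.8 kcal/mol for the methoxy member and by -0.7 kcal/mol for the methyl member between the gas phase and the conductor-like model of toluene; taken as the methyl member's barrier less the methoxy member's, the gap is -1.5 kcal/mol in the gas phase and -1.4 kcal/mol in the conductor-like model of toluene, a move of 0.1 kcal/mol.

Across 329 counted pairs of 247 reactions in this class, by size, the median move is 0.5 kcal/mol for a barrier and 0.2 kcal/mol for a gap, and eight gaps of ten move by 0.4 kcal/mol or less; where the gap is called in the gas phase, in 129 pairs, the order holds in the conductor-like model of toluene in 115, turns in none and is too close to call in 14; the class's count takes in this pair too.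

Turning to a further pair of the class, what the gap is in the gas phase serves as the estimate in the conductor-like model of toluene, and eight of ten stay within 0.4 kcal/mol of that; against a gap's 0.2 kcal/mol, a barrier's own median move is 0.5 kcal/mol: twice as much or more; how true the continuum model is lies outside these numbers.

For this pair the gap's move is 0.1 kcal/mol: within the 0.4 kcal/mol that covers eight cases of ten; and the order stands: the lower barrier is the methyl member's in the gas phase and in the conductor-like model of toluene.

How often such an estimate holds was counted on some computed cases of the class; for further cases it may hold less often.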